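`C/[N+:1]([O-:3])=[CH:9]/C1CC1.FC(F)[C:2]#[CH:8]>>C[N:1]1[O:3][CH:8]=[C:2](C(F)F)[C@@H:9]1C1CC1`

`C/[N+:1]([O-:3])=[CH:9]/C1CC1.N#CC[C:2]#[CH:8]>>C[N:1]1[O:3][CH:8]=[C:2](CC#N)[C@@H:9]1C1CC1`

One class holds both reactions shown: taken from left to right as drawn, either one is a 1,3-dipolar cycloaddition of a nitrone to an alkyne.

One group separates the two reactions: on C2 of the alkyne, the difluoromethyl member bears a difluoromethyl group and the cyanomethyl member a cyanomethyl group. The left-hand side of each holds two molecules. One is the same nitrone in both members, with a methyl group and a positive formal charge on N1, a negative formal charge on O3, a double bond C9-N1 and a cyclopropyl ring on C9. The other is a terminal alkyne, with a triple bond C2-C8 and a hydrogen on C8. The right-hand side of each holds one neutral molecule, built on a five-membered ring of N1, O3, C8, C2 and C9. Two bonds form in both members: C9-C2 and O3-C8. No drawn bond between these atoms is gone; C9-N1 drops to a single bond, and C2-C8 drops to a double bond. The changed group is bonded to C2 on both sides: it stands on an atom whose bonds change. In the difluoromethyl group, the two fluorine atoms lie on the carbon bonded to C2; in the cyanomethyl group, a methylene carbon stands between C2 and the cyano group.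

Lower means further towards the negative; at 1.0 kcal/mol or less apart, two reaction energies are too close to call; the four numbers rest on the structures optimised at B3LYP-D3(BJ)/def2-SVP, on which the harmonic frequencies are computed at the same level; the four reaction energies are computed at B3LYP-D3(BJ)/def2-SVP for the gas phase; for both members the reaction energy is taken between the separate, relaxed molecules of the two sides, right-hand side less left-hand side; the conditions behind a free energy are an ideal gas at 1 atm for each molecule, and 298.15 K; where two molecules become one, the free motion of two is traded for vibration in one, and the entropy so lost puts the reaction energy in free energy above the electronic one.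

For the reaction energy in electronic energy the calculation returns -55.6 kcal/mol for the difluoromethyl member and -52.5 kcal/mol for the cyanomethyl member; the difluoromethyl member's reaction energy is the lower of the two, by 3.1 kcal/mol.

In free energy the reaction energy of the difluoromethyl member is -37.7 kcal/mol and that of the cyanomethyl member -34.5 kcal/mol: a difference of 3.2 kcal/mol, and the difluoromethyl member lies lower.

Subtracting the difluoromethyl member's reaction energy from the cyanomethyl member's gives the energy of a formal exchange: the cyanomethyl member's reaction forwards, the difluoromethyl member's backwards.

As the kind of energy changes, the difluoromethyl member's reaction energy shifts by +17.9 kcal/mol, the cyanomethyl member's by +18.0 kcal/mol; the difference reads +3.1 kcal/mol in electronic energy and +3.2 kcal/mol in free energy and so changes by 0.1 kcal/mol.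

For this class the count runs over 480 pairs, which draw on 459 reactions: signs aside, the median is 16.8 kcal/mol for a reaction energy's shift and 0.5 kcal/mol for a difference's change, and 1.1 kcal/mol bounds the change in eight pairs out of ten; a lower member is named in electronic energy in 313 pairs; in free energy that member stays lower in 283, gives way in none, and the call is too close in 30; this pair is one of the pairs counted for the class.

In the case of one more pair from this class, the difference in free energy can be put equal to the one in electronic energy, a rule that is off by 1.1 kcal/mol or less eight times out of ten; of the 313 ranked pairs the ranking survives in 283; one reaction energy alone shifts by 16.8 kcal/mol in the median, at least double the 0.5 kcal/mol of a difference; the 1.1 kcal/mol reflects how the differences scatter, not how accurate the harmonic treatment is.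

This pair: a change of 0.1 kcal/mol in the difference, within the 1.1 kcal/mol that covers eight pairs in ten; the difluoromethyl member stays the lower member, in electronic energy and in free energy.

How often such an estimate holds was counted on some computed cases of the class; for further cases it may hold less often.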